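Let us start with what sits where in `CC(=O)[C:10]1=[CH:5][C@:6]2(c3ccccc3)[CH:3]=[CH:2][C@H:4]1[C:1](=O)[O:9]2`. C6 carries the phenyl group and the ring oxygen O9. C4 carries one hydrogen and the carbonyl carbon C1. The acetyl group stands on C10, the ring neighbour of C4. C10 is doubly bonded to C5, and C2 is doubly bonded to C3. C1 and O9 form a lactone bridge that spans C4 and C6. On the board the whole step reads `CC(=O)[C:10]1=[CH:5][C@:6]2(c3ccccc3)[CH:3]=[CH:2][C@H:4]1[C:1](=O)[O:9]2>>O=[C:1]=[O:9].CC(=O)[c:10]1[cH:4][cH:2][cH:3][c:6](-c2ccccc2)[cH:5]1`. The step drawn here, read from left to right, is a retro-Diels-Alder loss of carbon dioxide from the bicyclic adduct of a 2-pyrone and an alkyne. The two bonds that break are C4-C1 and C6-O9. C1 and O9 leave as carbon dioxide, and the ring left behind is a benzene ring.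

From these structures one would expect a large release of energy, with a very stable small molecule and a benzene ring gained. The forecaster reasoned that the transition state should therefore sit on the reactant side of the path, with both bonds only moderately stretched. The forecaster thought that a bond from oxygen to a fully substituted carbon should be the weaker one. It reasoned that positive character at C6 would spread into the phenyl group, and that O9 could pass charge into the carbonyl. The forecaster argued that C4-C1 would get less help from its substituents. So C6-O9 was expected to run ahead of C4-C1 in one concerted passage over a single transition state, with no intermediate. The forecaster reasoned that the gain of the benzene ring should lower the barrier, and that a definite figure could be named for it.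

Now we walk the path. The level is B3LYP-D3(BJ)/def2-SVP in the gas phase and the energies are given in electronic energy, unless something else is named; a barrier is counted from the minimum at the reactant end of the path. Bond orders are Wiberg bond orders in the IAO basis. Let us keep our eyes on C4-C1 and C6-O9. 5% into the stretch of the path in which the bonds change, the electronic energy at B3LYP-D3(BJ)/def2-SVP in the gas phase stands at 4.9 kcal/mol above the minimum at the reactant end of the path; C4-C1 is 1.56 Å long (bond order 0.88), C6-O9 is 1.61 Å long (0.77).

Where does the transition state lie? The transition state comes at 32% of the stretch of the path in which the bonds change. The blind forecast that the transition state would be early holds: judged by how far the bond changes have come at the transition state, 33% on average (under 40% early, over 60% late), the transition state is early; the per cent of the stretch says where it lies on the way, which is another measure.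

Now the height of the climb. The calculation offers a 15.3 kcal/mol barrier in electronic energy above the minimum at the reactant end of the path at ωB97M-V/def2-TZVP//B3LYP-D3(BJ)/def2-SVP in the gas phase. Beside it stands a 10.4 kcal/mol barrier in electronic energy above the minimum at the reactant end of the path at B3LYP-D3(BJ)/def2-SVP in the gas phase. The blind forecast of 24.0 kcal/mol for the barrier in electronic energy above the minimum at the reactant end of the path at B3LYP-D3(BJ)/def2-SVP in the gas phase came out 13.6 kcal/mol too high.

Do C6-O9 and C4-C1 change together or one after the other? C6-O9 is half changed at 34% of the stretch of the path in which the bonds change, and C4-C1 is half changed at 55% of that stretch. The blind forecast that C6-O9 would change before C4-C1 along the path holds: along the path C6-O9 changes before C4-C1.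

And how many stages do we count? The forecast that the path would run in one stage holds: along the path the bonds change in one stage.

We go back to the same two bonds, C4-C1 and C6-O9. 75% into the stretch of the path in which the bonds change, the electronic energy at B3LYP-D3(BJ)/def2-SVP in the gas phase stands at 10.3 kcal/mol below the minimum at the reactant end of the path; C4-C1 is 2.10 Å long (bond order 0.22), C6-O9 is 2.25 Å long (0.06). The point at 75% of that stretch is not the path's end: its energy stands 46.8 kcal/mol above the minimum at the product end of the path. The whole step comes with a reaction energy of -57.1 kcal/mol in electronic energy between the minima at the two ends of the path at B3LYP-D3(BJ)/def2-SVP in the gas phase.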